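`C/[N+:5]([O-:8])=[CH:1]/c1ccc(Cl)cc1.FC(F)(F)[C:6]#[CH:9]`

On C1 of `C/[N+:5]([O-:8])=[CH:1]/c1ccc(Cl)cc1` sit a hydrogen atom and a phenyl ring with chlorine para to the point of attachment. C1 is doubly bonded to N5, which carries a formal positive charge, a methyl group and O8. O8 is a terminal oxygen with the formal negative charge. The chain C1, N5, O8 is the three-atom unit of this reactant, with C1 and O8 as its two ends. The other reactant, `FC(F)(F)[C:6]#[CH:9]`, is a three-carbon molecule with a triple bond between C6 and C9. C9 is the terminal carbon and carries a hydrogen atom; C6 is the internal carbon and carries the trifluoromethyl group.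

In the reaction `C/[N+:5]([O-:8])=[CH:1]/c1ccc(Cl)cc1.FC(F)(F)[C:6]#[CH:9]>>C[N:5]1[O:8][C:6](C(F)(F)F)=[CH:9][C@@H:1]1c1ccc(Cl)cc1`, a new bond C1-C9 forms and, in the same step, a new bond O8-C6 forms. C1-N5 drops to a single bond, and C9-C6 drops to a double bond. The reacting atoms form a ring of five atoms at the transition state.

The product is `C[N:5]1[O:8][C:6](C(F)(F)F)=[CH:9][C@@H:1]1c1ccc(Cl)cc1`. It contains a five-membered ring of one nitrogen, one oxygen and three carbons, and it carries no formal charges. Around this ring the atoms run N5, O8, C6, C9, C1 and back to N5. The methyl group stays on N5, which is now a neutral ring nitrogen bonded to O8 and C1. The trifluoromethyl group ends up on C6, the ring carbon bonded to O8 and doubly bonded to C9. C9 keeps its hydrogen atom and is bonded to C1. C1 keeps its hydrogen atom and its chlorinated phenyl ring, and it is now a stereocentre, drawn with one configuration.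

A card of this reaction's class is counted over 34 reactions that we have computed ourselves, each with a path that joins its two ends; each is, as drawn, a 1,3-dipolar cycloaddition of a nitrone to an alkyne; all of them are computed here along the path that bonds the substituted carbon of the alkyne to the oxygen end of the dipole, and vary in the group on the nitrone's carbon and in the group on the triple bond. A barrier counts from the separated molecules; all energies are electronic, at ωB97M-V/def2-TZVP//B3LYP-D3(BJ)/def2-SVP in the gas phase. On the card the middle eight tenths of the barriers run from 8.3 kcal/mol to 14.9 kcal/mol, around a median of 10.7 kcal/mol. The card's test on itself: each member is left out in turn and given the median of the others; the mean absolute error is 1.8 kcal/mol, and 65% of the estimates lie within two kcal/mol. For this reaction the estimate, the median of the other members, is 10.7 kcal/mol. Its calculated barrier is 10.9 kcal/mol. Among the card's barriers this one lies inside the span that holds eight of ten. At 0.2 kcal/mol too low, the estimate's miss is smaller than the card's mean error of 1.8 kcal/mol. At the saddle point, for C1-C9 the card's middle eight tenths run from 2.05 Å to 2.23 Å, the card's estimate is 2.17 Å, the calculated length 2.22 Å; for O8-C6 the card's middle eight tenths run from 2.03 Å to 2.27 Å, the card's estimate is 2.11 Å, the calculated length 2.03 Å. As judged by how far its bonds have changed, the saddle point is early.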